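Two bonds have to break in `CC[c:2]1[n:5][n:6](C)[c:8](=O)[o:1]1>>CC[C:2]#[N+:5][N-:6]C.O=[C:8]=[O:1]`: C2-O1 and N6-C8. The step drawn here, read from left to right, is a loss of carbon dioxide from a 1,3,4-oxadiazol-2(3H)-one to a nitrile imine.

The reactant, `CC[c:2]1[n:5][n:6](C)[c:8](=O)[o:1]1`, is a five-membered ring that runs C2, N5, N6, C8, O1 and closes back onto C2. Its two nitrogen atoms, N5 and N6, are neighbours. Its one ring oxygen, O1, stands between the two ring carbons, C2 and C8. Each ring carbon and N6 carries something outside the ring: C2 has an ethyl group, C8 has a carbonyl oxygen that bears no label, and N6 has a methyl group. N5 and O1 carry no substituent.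

The two bonds that break share no atom, and they lie on opposite sides of the ring. Cutting them divides the five ring atoms into two sets: C2, N5 and N6 in one fragment, C8 and O1 in the other. All the bonds that change lie within the ring, and no bond forms between atoms that were apart in the reactant.

The fragment with C8 and O1 leaves as `O=[C:8]=[O:1]`: C8-O1 rises to a double bond, and C8 now bears two doubly bonded oxygen atoms. The other fragment is `CC[C:2]#[N+:5][N-:6]C`, an open chain in which C2-N5 is drawn as a triple bond. C2 keeps its ethyl group and N6 its methyl group, with a formal positive charge on N5 and a formal negative charge on N6.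

Gas phase, electronic energies, barriers from the reactant at its lowest located minimum; the geometries come from B3LYP-D3(BJ)/def2-SVP. At B3LYP-D3(BJ)/def2-SVP this step's barrier is 54.2 kcal/mol, at B3LYP-D3(BJ)/def2-TZVP 51.5 kcal/mol: a move by -2.7 kcal/mol. The class's own record, 83 steps computed alike: a median move of -2.7 kcal/mol, eight of ten from -3.3 kcal/mol to -2.5 kcal/mol: this step lies inside that span. For a next step of this class computed alike: add the class's median to the barrier at B3LYP-D3(BJ)/def2-SVP and allow for 0.6 kcal/mol: in eight of ten or more of these steps the sum lay that near the barrier at B3LYP-D3(BJ)/def2-TZVP. On this step itself 54.2 kcal/mol with the median added gives 51.5 kcal/mol, 0.0 kcal/mol from the 51.5 kcal/mol at B3LYP-D3(BJ)/def2-TZVP: within that allowance; with nothing added the two barriers lie 2.7 kcal/mol apart; this step is itself among the 83 steps counted.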